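The question: at the saddle point of the step `CC(C)C[CH2:7][c:5]1[n:9][o:1][c:2](=O)[o:4]1>>CC(C)C[CH2:7][N:9]=[C:5]=[O:4].O=[C:2]=[O:1]`, what share of their change have the reacting bonds made, and where does that place the step among the steps of its class?

C7-N9 forms, and C7-C5, N9-O1 and C2-O4 break. The reactant, `CC(C)CCc1noc(=O)o1`, is a five-membered ring with one side chain. Of the products, `CC(C)CCN=C=O` is the isocyanate and `O=C=O` is carbon dioxide. The step drawn here, read from left to right, is a loss of carbon dioxide from a dioxazolone to an isocyanate (the Lossen type).

Read round the ring of the reactant, the atoms run C5, N9, O1, C2, O4 and back to C5. C5 is the only ring atom that bears a carbon substituent, the side chain, which is attached through C7. C7 is a methylene carbon; beyond it come a second methylene group and then a carbon with two methyl groups, so the chain branches two bonds away from C7. N9 bears no substituent in the reactant: its two ring bonds go to C5 and O1. C2 bears the one oxygen outside the ring, a carbonyl oxygen, and is bonded in the ring to O1 and O4. O4 links C2 to C5.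

The step moves the side chain: C7 leaves C5 and ends on N9, and the two hydrogens of C7 stay on it. The side chain beyond C7 appears unchanged on both sides of the reaction. The ring comes apart at two places: N9-O1 breaks and C2-O4 breaks. The fragment holding C2, O1 and the carbonyl oxygen leaves as carbon dioxide, and O1-C2 rises to a double bond. The fragment holding C7, N9, C5 and O4 stays as the isocyanate, in which C5-O4 rises to a double bond. C5 thus ends bonded to N9 and O4 only, and N9 to C5 and C7 only. C2 ends bonded to its two oxygens only, O1 and the former carbonyl oxygen.

Energies are electronic, at B3LYP-D3(BJ)/def2-SVP in the gas phase, counted from the minimum at the reactant end of the path; how far a bond has come means the share made of its change in Wiberg bond order between the path's two ends. The barrier comes to 38.4 kcal/mol, the reaction energy to -44.9 kcal/mol. The saddle point has C7-N9 at 2.20 Å (bond order 0.15), C7-C5 at 1.57 Å (bond order 0.82), N9-O1 at 1.94 Å (bond order 0.34) and C2-O4 at 2.19 Å (bond order 0.17). On the mean the four forming and breaking bonds have come 46% of their way at the saddle point; the 206 steps of its class computed alike show a median of 45%, eight of ten between 44% and 46%: this step lies at the upper edge of that span, within a point of its end. Halved at the median of their reaction energies, -46.1 kcal/mol, these steps show a median of 45% at the saddle points of the more downhill half and of 45% in the other half: within a point of each other: in this class the two halves do not part; this step is of the less downhill half. Beside two other classes computed alike, from the most downhill on, each with its median reaction energy and the median of how far the bonds have come at its saddle points: this step's class, 206 steps: -46.1 kcal/mol, 45%; a [3,3]-sigmatropic rearrangement of an allylic imidate to an amide (the Overman type), 90 steps: -19.1 kcal/mol, 45%; a [1,5]-sigmatropic shift of an acyl group around a cyclopentadiene ring, 97 steps: -1.7 kcal/mol, 50%. Within one point of the median of this step's class: there lie eight of ten or more of its steps, and so much a next step of the class has to allow for.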